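The step as drawn is `CC[N:4](O)[CH:6]=O.C[CH3:8]>>C[CH2:8][CH:6]=O.CC[NH:4]O`. The steps of one class all share one pattern of changing bonds between the same elements; in this step a carbon-carbon bond forms, a hydrogen-nitrogen bond forms, a carbon-hydrogen bond breaks and a carbon-nitrogen bond breaks; the members are steps that start from two molecules, taken from a public data set and computed anew. The sorting looks at the changing bonds and at which of them share an atom, at nothing beyond in the molecules; the members hold up to 10 non-hydrogen atoms.

One molecule, `CC[N:4](O)[CH:6]=O`, is a formamide: N4 carries an ethyl group and a hydroxyl group besides its bond to the formyl carbon C6, and C6 carries one hydrogen and a doubly bonded oxygen. The other, `C[CH3:8]`, is ethane: C8 is one of its two carbons, bearing a methyl group, two further hydrogens and H8, the hydrogen that takes part in the step. Neither molecule holds a ring or a formal charge. Two bonds are lost: N4-C6 breaks, the link between the nitrogen and the formyl carbon, and H8-C8 breaks in ethane. Two bonds are new: C8-C6 forms between the ethane carbon and the formyl carbon, and N4-H8 forms between the nitrogen and the ethane hydrogen. At the saddle point C8, C6, N4 and H8 are the four atoms of a ring. The products are `C[CH2:8][CH:6]=O`, propanal, in which C6 now bears an ethyl group in the place of the nitrogen, and `CC[NH:4]O`, in which N4 now bears the former H8 in the place of the formyl group.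

In this class two molecules meet at the saddle point; its barriers here are measured from the separated molecules, at B3LYP-D3(BJ)/def2-SVP, gas phase, on that level's own geometries and harmonic frequencies. Zero-point energy is what a molecule's vibrations keep at absolute zero; a barrier takes in its change from starting point to saddle point. A correction of -2.3 kcal/mol leads from this step's barrier of 72.5 kcal/mol in electronic energy to 70.2 kcal/mol with zero-point energy. 130 of this class's steps give a median correction of -1.6 kcal/mol; their middle four fifths span -2.6 kcal/mol to -0.4 kcal/mol; the step told here lies inside that range. A margin of 1.2 kcal/mol around the electronic barrier less 1.6 kcal/mol took in at least four in five of these steps: keep it for a further step. What the median correction gives here, 70.9 kcal/mol, misses the computed 70.2 kcal/mol by 0.7 kcal/mol: inside the margin.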